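In `c1ccc(O/[CH:5]=[CH:1]\[O:7][CH2:9][C:3]#[CH:8])cc1>>c1ccc(O[C@@H:5]([CH:8]=[C:3]=[CH2:9])[CH:1]=[O:7])cc1` the bond to be made is C5-C8 and the bond to be broken is O7-C9. The step drawn here, read from left to right, is a propargyl Claisen-type [3,3]-sigmatropic rearrangement to an allene. At the transition state the reacting atoms C5, C1, O7, C9, C3 and C8 form a ring of six atoms. The reactant is an open-chain diether of an alkene: C5 and C1 are joined by a double bond, each carries one hydrogen, and their two oxygen substituents stand cis across that bond. The oxygen on C5 belongs to a phenoxy group, while O7 on C1 links to the propargyl unit. In that unit C9 is a methylene carbon bonded to O7 and C3, and C3 and C8 are the two carbons of a terminal alkyne, with one hydrogen on C8. The product is an aldehyde: C1 carries one hydrogen and a double bond to O7, and a single bond joins it to C5. C5 holds four different partners, namely hydrogen, the phenoxy oxygen, C1 and C8, and is a stereocentre drawn with one configuration. Through the new bond C5-C8 it bears an allene, in which C8 and C9 are each double-bonded to C3 and C9 is a terminal methylene carbon. All energies are electronic energies in the gas phase; by reaction energy is meant the difference between the reactant and the product, each at its lowest located minimum; one set of geometries, optimised at B3LYP-D3(BJ)/def2-SVP, serves both levels. For this step the calculation gives a reaction energy of -21.5 kcal/mol at M06-2X/def2-TZVP and of -24.5 kcal/mol at ωB97M-V/def2-TZVP: a shift of -3.0 kcal/mol. Over 197 counted steps of this class, the median shift is -3.1 kcal/mol and eight of ten fall between -3.8 kcal/mol and -2.7 kcal/mol; this step is among those counted and lies inside that span. With a further step of this class in hand, its reaction energy at M06-2X/def2-TZVP less 3.1 kcal/mol stands for the one at ωB97M-V/def2-TZVP, with a margin of 0.7 kcal/mol, that span's farthest reach from its median; it is the shift's spread that the margin measures: how near either level comes to the true value is another matter. This step by the rule: -21.5 kcal/mol less 3.1 kcal/mol comes to -24.6 kcal/mol, against -24.5 kcal/mol at ωB97M-V/def2-TZVP, 0.1 kcal/mol away, inside the margin.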